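The forecaster thought first of an oxygen atom handed over in one act from a peroxyacid to a ring double bond. The drawn structures allow that reading. In `O=C1C=C(Cl)C(=O)[CH:8]=[CH:5]1.FC(F)(F)[C:7](=[O:6])[O:4][OH:9]>>O=C1C=C(Cl)C(=O)[C@H:8]2[C@@H:5]1[O:9]2.FC(F)(F)[C:7]([OH:6])=[O:4]` the oxygen O9 at the end of the peroxide unit becomes the bridging atom of a three-membered ring: the bonds C5-O9 and C8-O9 form, the peroxide bond O9-O4 breaks, and the hydrogen leaves its oxygen as O9-H9 breaks and the new bond H9-O6 forms. To fix the names, partner A is `O=C1[CH:5]=[CH:8]C(=O)C(Cl)=C1`, which bears C5 and C8, and partner B is `[O:6]=[C:7]([O:4][OH:9])C(F)(F)F`, which bears O4, O6, C7, O9 and H9.

The forecaster reasoned that two substituent effects would pull against each other. It thought that the trifluoromethyl group would make the peroxyacid a keen electrophilic oxygen donor, which should ease the transfer. It argued that C5 and C8 each stand next to a carbonyl group, with a chlorine elsewhere on the ring, so that the double bond would be a reluctant nucleophile. The forecaster expected the second effect to outweigh the other, and it expected a barrier above that of a simple alkene. The forecaster inferred that such a deactivated alkene should push the transition state toward the product side. The forming carbon-oxygen contacts were therefore expected to be somewhat compressed, and the proton was expected to be already on its way from O9 toward O6. Weighing the heat release that it expected of an epoxidation against the deactivated alkene, the forecaster judged that the transition state would be central.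

The geometry of the saddle point comes before any energy. On the side of the ring carbons, C5-O9 at the transition state, 2.00 Å, and C8-O9, 2.02 Å, are about the same. For the second of these contacts, the blind forecast of 2.05 Å for C8-O9 at the transition state is 0.03 Å longer than the calculated value and counts as a hit. The peroxide bond can be followed between two points: the optimised structures have O9-O4 measuring 1.42 Å at the reactant end of the path and O9-O4 measuring 1.87 Å at the transition state. The proton is described by its two oxygen contacts, and H9-O6 at the transition state, 1.59 Å, is longer than O9-H9, 1.03 Å. Its starting value is O9-H9 measuring 0.99 Å at the reactant end of the path. The blind forecast of 1.10 Å for O9-H9 at the transition state is 0.07 Å longer than the calculated value and counts as a hit.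

How far each bond has come is a question for bond orders; bond orders are Wiberg bond orders in the IAO basis and charges are IAO charges, at B3LYP-D3(BJ)/def2-SVP. For the peroxide bond, O9-O4 has made 51% of its change in bond order at the transition state. Of the two carbon-oxygen contacts, C5-O9 has made 38% of its change in bond order, and C8-O9 has made 37% of its change in bond order. The proton transfer has its own pair of figures: H9-O6 has made 16% of its change in bond order, and O9-H9 has made 15% of its change in bond order. On average the several forming and breaking bonds stand at 31% of their change in bond order, and the same analysis yields a synchronicity of 0.75 at the transition state. Regarding the sequence, along the path O9-H9 lags behind O9-O4, and the path has a single stage. On the place of the saddle point between the two ends, the blind forecast that the transition state would be central does not hold: the transition state is early.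

The charges say where the electrons of the breaking peroxide bond go. The departing oxygen appears as O4 with a charge of -0.12 e at the reactant end of the path and O4 with a charge of -0.32 e at the transition state. The transferred oxygen appears as O9 with a charge of -0.31 e at the reactant end of the path and O9 with a charge of -0.34 e at the transition state.

For the energies a convention is needed: the level is PBE0-D3(BJ)/def2-TZVP//B3LYP-D3(BJ)/def2-SVP in the gas phase and the energies are given in free energy (harmonic, 1 M), unless something else is named; a barrier is counted from the complex of the two partners. A decomposition of the electronic barrier is available, in which the 1.4 kcal/mol of electronic energy to distort partner A, the 29.9 kcal/mol of electronic energy to distort partner B and the electronic interaction energy of -17.5 kcal/mol between them add up to the barrier of 13.8 kcal/mol in electronic energy above the separated molecules at B3LYP-D3(BJ)/def2-SVP in the gas phase. The end points of the path are separated by a -48.9 kcal/mol reaction energy in free energy (harmonic, 1 M) between the minima at the two ends of the path at PBE0-D3(BJ)/def2-TZVP//B3LYP-D3(BJ)/def2-SVP in the gas phase. The choice of functional matters for the height of the climb: the calculation finds a barrier of 35.8 kcal/mol in free energy (harmonic, 1 M) above the complex of the two partners at M06-2X/def2-TZVP//B3LYP-D3(BJ)/def2-SVP in the gas phase. With another functional it comes out as a barrier of 29.9 kcal/mol in free energy (harmonic, 1 M) above the complex of the two partners at ωB97X-D/def2-TZVP//B3LYP-D3(BJ)/def2-SVP in the gas phase. At the reference level the same structures give a barrier of 23.5 kcal/mol in free energy (harmonic, 1 M) above the complex of the two partners at PBE0-D3(BJ)/def2-TZVP//B3LYP-D3(BJ)/def2-SVP in the gas phase. The blind forecast of 24.0 kcal/mol for the barrier in free energy (harmonic, 1 M) above the complex of the two partners at PBE0-D3(BJ)/def2-TZVP//B3LYP-D3(BJ)/def2-SVP in the gas phase lies 0.5 kcal/mol over the calculated value and counts as a hit.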